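How high is the barrier of the rearrangement `C[C@@H:8]([OH:5])[CH:3](N)[C@@H:7](C)O>>C[C@@H:8]([C@H:3](N)[OH:5])[C@@H:7](C)O`, and what does its transition state look like?

On seeing the structures, the forecaster pictured one concerted motion in which O5 would slide from C8 over to C3 and C7 would slide the opposite way from C3 to C8. The drawing shows the atoms involved. In the reactant, C3 bears the amino group and is bonded to both C8 and C7. C8 bears a methyl group and the hydroxyl oxygen O5. C7 bears a methyl group and a hydroxyl group of its own, and both travel with it. In the product, C8 has three carbon neighbours, namely its methyl group, C3 and C7, while C3 bears the amino group and O5. The bond C3-C7 breaks, the bond C8-O5 breaks, the bond C8-C7 forms and the bond C3-O5 forms. The reacting atoms form a ring of four atoms at the transition state. No atom in the drawing bears a formal charge, and neither the reactant nor the product contains a ring.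

The forecaster judged such a four-centre arrangement to be electron-deficient. It reasoned that two bonds would be partly broken at once with little orbital overlap to compensate. The forecaster argued that the migrating oxygen and the migrating carbon would each have to bridge the bond between their two carbons in an unfavourable way. The forecaster assumed that no charge, solvent or catalyst would lower the cost. The amino group on C3 and the lone pairs of the migrating oxygen were thought to offer only limited help. The forecaster concluded that the double shift would remain a high-energy event.

The forecaster expected the two ends of the step to lie close in energy. It reasoned that the amino and hydroxyl groups sharing one carbon would bring some stabilization, and that the added branching would cost a little. That balance should place the transition state near the midpoint of the path. The forecaster expected the breaking carbon-carbon bond to be stretched there and the forming carbon-oxygen bond to be slightly shorter because oxygen is the smaller atom.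

For the energetics, what follows is electronic energy at ωB97M-V/def2-TZVP on geometries from B3LYP-D3(BJ)/def2-SVP in the gas phase wherever nothing else is named, with each barrier counted from the minimum at the reactant end of the path. The two ends of the step are separated by a reaction energy of -5.5 kcal/mol in electronic energy between the minima at the two ends of the path at ωB97M-V/def2-TZVP//B3LYP-D3(BJ)/def2-SVP in the gas phase. At this level, the step is more downhill than the forecaster expected. The climb to the saddle point comes out as a barrier of 98.8 kcal/mol in electronic energy above the minimum at the reactant end of the path at ωB97M-V/def2-TZVP//B3LYP-D3(BJ)/def2-SVP in the gas phase. The blind forecast of 68.0 kcal/mol for the barrier in electronic energy above the minimum at the reactant end of the path at ωB97M-V/def2-TZVP//B3LYP-D3(BJ)/def2-SVP in the gas phase lies 30.8 kcal/mol under the calculated value.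

The saddle point itself has a single imaginary frequency of 766i cm-1. For the breaking carbon-carbon bond, the calculation has C3-C7 at 1.55 Å at the reactant end of the path and C3-C7 at 2.40 Å at the transition state. The forecast of 2.15 Å for C3-C7 is 0.25 Å shorter than the calculated value. The forming carbon-oxygen bond shows C3-O5 at 1.43 Å at the product end of the path and C3-O5 at 2.27 Å at the transition state. As to this distance, the forecast of 1.95 Å for C3-O5 is 0.32 Å shorter than the calculated value. The other breaking bond has C8-O5 at 1.43 Å at the reactant end of the path and C8-O5 at 2.05 Å at the transition state. The other forming bond has C8-C7 at 1.55 Å at the product end of the path and C8-C7 at 2.24 Å at the transition state. As for the motion at the saddle point, of the stretching of the four forming and breaking bonds in the imaginary mode, C8-C7 makes up 42%, and of the stretching of the four forming and breaking bonds in the imaginary mode, C8-O5 makes up 36%.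

For the electronic structure, charges are IAO charges and bond orders are Wiberg bond orders in the IAO basis, at B3LYP-D3(BJ)/def2-SVP. The two breaking bonds retain a C3-C7 bond order of 0.20 at the transition state and a C8-O5 bond order of 0.30. The two forming bonds have a C8-C7 bond order of 0.33 and a C3-O5 bond order of 0.15. The migrating oxygen carries -0.54 e on O5 at the reactant end of the path and -0.81 e on O5 at the transition state. Measured against the whole change of each bond, C3-C7 has covered 79% of the way to its product bond order, and C8-O5 has covered 71% of the way to its product bond order. On the forming side, C8-C7 has covered 34% of the way to its product bond order, and C3-O5 has covered 13% of the way to its product bond order. On average the four forming and breaking bonds stand at 49% of their change in bond order. The four bonds together show a synchronicity of 0.65 at the transition state. As for the position of the transition state on the path, the blind forecast that the transition state would be central holds: this is a central transition state.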